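Question: how high is the barrier of the step `CC[CH:1]=[N+:9]=[N-:3].COC(=O)C[C:4]#[CH:6]>>CC[C@@H:1]1[N:9]=[N:3][CH:6]=[C:4]1CC(=O)OC`, and how far does that number differ from one level of theory to another?

At the saddle point the reacting atoms form a ring of five atoms: C1, N9, N3, C6 and C4. C1 carries the ethyl group, and C4 carries the methylene that links it to the ester group, while C6 is the alkyne end with its hydrogen. Reading the two sides of the drawing, C1-C4 and N3-C6 are the new bonds. C1-N9 drops to a single bond. C4-C6 is drawn triple on the left and double on the right. As drawn, from left to right, this step is a 1,3-dipolar cycloaddition of a diazo compound to an alkyne.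

The saddle point and the minima on both sides were optimised at B3LYP-D3(BJ)/def2-SVP, and every other level here is a single point on those structures. Two things stay open. What barrier does the geometry's own level assign to this saddle point, and what does each further level assign to it?

Energies are given in electronic energy at B3LYP-D3(BJ)/def2-SVP in the gas phase and a barrier is counted from the separated molecules, unless something else is named. The step has a barrier that comes to 10.5 kcal/mol in electronic energy above the separated molecules at B3LYP-D3(BJ)/def2-SVP in the gas phase. Its two sides are separated by a reaction energy of -59.9 kcal/mol in electronic energy between the separate, relaxed molecules of the two sides at B3LYP-D3(BJ)/def2-SVP in the gas phase.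

What does a single point with B3LYP/6-31G(d) give? The step now has a barrier that comes to 16.4 kcal/mol in electronic energy above the separated molecules at B3LYP/6-31G(d)//B3LYP-D3(BJ)/def2-SVP in the gas phase. The two sides stand at a reaction energy of -55.6 kcal/mol in electronic energy between the separate, relaxed molecules of the two sides at B3LYP/6-31G(d)//B3LYP-D3(BJ)/def2-SVP in the gas phase. From B3LYP-D3(BJ)/def2-SVP to B3LYP/6-31G(d)//B3LYP-D3(BJ)/def2-SVP the barrier, counted from the separated molecules, rises by 5.9 kcal/mol; both barriers are in electronic energy in the gas phase.

Now M06-2X/6-31G(d). This single point yields a barrier that comes to 12.7 kcal/mol in electronic energy above the separated molecules at M06-2X/6-31G(d)//B3LYP-D3(BJ)/def2-SVP in the gas phase. For the two sides it yields a reaction energy of -65.1 kcal/mol in electronic energy between the separate, relaxed molecules of the two sides at M06-2X/6-31G(d)//B3LYP-D3(BJ)/def2-SVP in the gas phase. From B3LYP-D3(BJ)/def2-SVP to M06-2X/6-31G(d)//B3LYP-D3(BJ)/def2-SVP the barrier, counted from the separated molecules, rises by 2.2 kcal/mol; both barriers are in electronic energy in the gas phase.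

What of M06-2X/6-311+G(d,p)? Here the step has a barrier that comes to 14.1 kcal/mol in electronic energy above the separated molecules at M06-2X/6-311+G(d,p)//B3LYP-D3(BJ)/def2-SVP in the gas phase. Its two sides stand at a reaction energy of -59.4 kcal/mol in electronic energy between the separate, relaxed molecules of the two sides at M06-2X/6-311+G(d,p)//B3LYP-D3(BJ)/def2-SVP in the gas phase. From B3LYP-D3(BJ)/def2-SVP to M06-2X/6-311+G(d,p)//B3LYP-D3(BJ)/def2-SVP the barrier, counted from the separated molecules, rises by 3.6 kcal/mol; both barriers are in electronic energy in the gas phase.

The same basis set appears in ωB97X-D/6-311+G(d,p). That single point assigns the step a barrier that comes to 14.5 kcal/mol in electronic energy above the separated molecules at ωB97X-D/6-311+G(d,p)//B3LYP-D3(BJ)/def2-SVP in the gas phase. It assigns the two sides a reaction energy of -62.3 kcal/mol in electronic energy between the separate, relaxed molecules of the two sides at ωB97X-D/6-311+G(d,p)//B3LYP-D3(BJ)/def2-SVP in the gas phase. From B3LYP-D3(BJ)/def2-SVP to ωB97X-D/6-311+G(d,p)//B3LYP-D3(BJ)/def2-SVP the barrier, counted from the separated molecules, rises by 4.0 kcal/mol; both barriers are in electronic energy in the gas phase.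

There remains PBE0-D3(BJ)/def2-SVP, which shares its basis set with the geometry's own level. The step has a barrier that comes to 10.1 kcal/mol in electronic energy above the separated molecules at PBE0-D3(BJ)/def2-SVP//B3LYP-D3(BJ)/def2-SVP in the gas phase. The two sides stand at a reaction energy of -68.5 kcal/mol in electronic energy between the separate, relaxed molecules of the two sides at PBE0-D3(BJ)/def2-SVP//B3LYP-D3(BJ)/def2-SVP in the gas phase. From B3LYP-D3(BJ)/def2-SVP to PBE0-D3(BJ)/def2-SVP//B3LYP-D3(BJ)/def2-SVP the barrier, counted from the separated molecules, moves by 0.4 kcal/mol: the two values count as about the same; both barriers are in electronic energy in the gas phase.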